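The forecaster could see the two drawn molecules, the list of bonds that change, the level of theory and the medium; no energy, length or bond order from the calculation was available to it. As drawn, partner A is `[CH2:1]=[N+:2]([O-:5])C1CC1`, which bears C1, N2 and O5, and partner B is `[CH:7]#[C:8]C(F)(F)F`, which bears C7 and C8. In partner A the nitrogen N2 carries a formal positive charge, a cyclopropyl group and a double bond to the methylene carbon C1, while O5 carries the formal negative charge. In partner B the terminal carbon C7 bears a hydrogen, and C8 bears the trifluoromethyl group. C1-C7 forms and O5-C8 forms, so a ring closes, and the product `FC(F)(F)[C:8]1=[CH:7][CH2:1][N:2](C2CC2)[O:5]1` is a ring of five atoms in which C1-N2 has dropped to a single bond and C7-C8 to a double bond.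

The forecaster reasoned that the trifluoromethyl group would pull the orbitals of the alkyne down and bring them closer to those of the other partner, so that the barrier should be lower than for an alkyne without such a group. It reasoned also that a linear alkyne would have to bend, which should add to the cost. The forecaster mistook the carbon end of partner A for the more nucleophilic one, which in a nitrone such as this is the oxygen, and so thought that the carbon-carbon contact should be the shorter of the two at the saddle point. The oxygen-carbon contact was expected to be longer, since that bond should develop later next to the trifluoromethyl group. The forecaster pictured an alkyne only partly bent and two forming bonds still long against their final values, and it concluded that the transition state would be early.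

The geometry comes before the energies. In the optimised saddle point the reacting atoms form a ring of five atoms, and the carbon-carbon contact appears as a C1-C7 distance of 2.18 Å at the transition state. The forecast of 2.20 Å for C1-C7 was 0.02 Å too long, which counts as a hit. The other closing contact shows an O5-C8 distance of 2.13 Å. On this second length, the forecast of 2.40 Å for O5-C8 was 0.27 Å too long. The ring that results has a C1-C7 distance of 1.51 Å at the product end of the path and an O5-C8 distance of 1.36 Å.

How far has the bonding come at the saddle point? For what follows, the bond orders are of Wiberg's kind, in the IAO basis and the charges are IAO charges, at B3LYP-D3(BJ)/def2-SVP. The two new contacts can be set side by side: the bond order of O5-C8 at the transition state, 0.29, is smaller than that of C1-C7, 0.36. Within the partners the calculation finds a bond order of 1.40 for C1-N2 at the transition state and a bond order of 2.50 for C7-C8. Against the product values, on average the two forming bonds stand at 30% of their change in bond order. The blind forecast that the transition state would be early holds: this is an early transition state.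

What remains is the height of the saddle point. As a convention, unless something else is named, an energy here is an enthalpy at ωB97M-V/def2-TZVP on geometries from B3LYP-D3(BJ)/def2-SVP in the gas phase, and a barrier is counted from the complex of the two partners. The path ends with a -46.9 kcal/mol reaction energy in enthalpy between the minima at the two ends of the path at ωB97M-V/def2-TZVP//B3LYP-D3(BJ)/def2-SVP in the gas phase. The climb itself comes out as a barrier of 12.1 kcal/mol in enthalpy above the complex of the two partners at ωB97M-V/def2-TZVP//B3LYP-D3(BJ)/def2-SVP in the gas phase. The blind forecast of 13.0 kcal/mol for the barrier in enthalpy above the complex of the two partners at ωB97M-V/def2-TZVP//B3LYP-D3(BJ)/def2-SVP in the gas phase was 0.9 kcal/mol too high, which counts as a hit.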